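The bonds to be made and broken are read from the labels of the reaction `CC(=O)[N-:7]/[N+:4](C)=[N:8]/C.C[C:9]#[C:1]Br>>CC(=O)[N:7]1[N:4](C)[N:8](C)[C:1](Br)=[C:9]1C`. The step drawn here, read from left to right, is a 1,3-dipolar cycloaddition of an azimine to an alkyne. The azimine, `CC(=O)[N-:7]/[N+:4](C)=[N:8]/C`, is an open chain of three nitrogen atoms, N7, N4 and N8. The terminal atom N7 carries a formal negative charge and an acetyl group, bound through its carbonyl carbon. The middle atom N4 carries a formal positive charge and a methyl group, and a double bond joins it to N8. N8, the other terminal atom, carries a second methyl group. The alkyne, `C[C:9]#[C:1]Br`, has a carbon-carbon triple bond between C1 and C9; C1 carries the bromine, C9 carries a methyl group, and neither carbon carries hydrogen. Two bonds form. N8-C1 joins the methyl-bearing end of the nitrogen chain to the bromine-bearing carbon, and N7-C9 joins the acetyl-bearing end to the methyl-bearing carbon. N8-N4 drops to a single bond. At the saddle point the reacting atoms N7, N4, N8, C1 and C9 form a ring of five atoms. The product, `CC(=O)[N:7]1[N:4](C)[N:8](C)[C:1](Br)=[C:9]1C`, contains a new five-membered ring, closed in the order N7, N4, N8, C1, C9, with a double bond between C1 and C9. As drawn, its three ring nitrogens carry no formal charge; N7 bears the acetyl group, N4 and N8 bear one methyl group each, C1 bears the bromine, and C9 bears the methyl group. Barriers from the separated molecules, in electronic energy, in the gas phase, on geometries optimised at B3LYP-D3(BJ)/def2-SVP. -10.3 kcal/mol: by so much this step's barrier moves from B3LYP/def2-SVP, 14.9 kcal/mol, to B3LYP-D3(BJ)/def2-SVP, 4.6 kcal/mol. For that change the class's median is -8.8 kcal/mol over 255 steps computed alike; eight of ten lie between -10.2 kcal/mol and -7.4 kcal/mol; this step lies under the lower end of that span. A next step of this class computed alike: its barrier at B3LYP/def2-SVP plus the class's median, give or take 1.4 kcal/mol, is what to expect at B3LYP-D3(BJ)/def2-SVP: it held in eight of ten or more of these steps. This step's own sum, 6.1 kcal/mol, misses its barrier at B3LYP-D3(BJ)/def2-SVP by 1.5 kcal/mol: more than the allowance.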